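`[Ni:1](<-[C:6]1N(c2c(cc(cc2C)C)C)CCN1c1c(cc(cc1C)C)C)([Cl:2])[CH2:3][CH2:4]c1cc(cc(c1N/N=C(\Cl)c1c(cccc1Cl)Cl)Cl)Cl`

A: The organic partner is an alkyl chain bound to Ni1 through C3, and C4 carries a chlorinated aryl ring with a hydrazone arm, drawn here with its step: `[Ni:1](<-[C:6]1N(c2c(cc(cc2C)C)C)CCN1c1c(cc(cc1C)C)C)([Cl:2])[CH2:3][CH2:4]c1cc(cc(c1N/N=C(\Cl)c1c(cccc1Cl)Cl)Cl)Cl>>[NiH:1]<-1(<-[C:6]2N(CCN2c2c(C)cc(cc2C)C)c2c(cc(cc2C)C)C)(<-[CH2:3]=[CH:4]1c1cc(cc(c1N/N=C(/c1c(cccc1Cl)Cl)Cl)Cl)Cl)[Cl:2]`

B: The drawing shows a beta-hydride elimination at nickel. In the starting complex Ni1 bears a dimesityl imidazolidinylidene carbene and chloride.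

A: The origin of both energies and geometries is a neural network potential, OrbMol v2. In the drawing Ni1-H4 forms, and C4-H4 breaks; C4 joins Ni1 as part of the bound alkene. It is not drawn, but at the start H4 and C4 are already held by Ni1, an agostic contact.

B: The forecaster saw the drawing, the kind of step, the method and a note on the starting form, and no number. The forecaster judged the nickel alkyl already primed, with the agostic contact sparing any large reorganisation as H4 slid onto the metal. It reasoned that C3 opposite C6 set strong carbon donors against each other, a strain that would ease as the alkyl became a weaker alkene donor. It also took the aryl ring on C4 to stabilise the partial positive charge there, and the weakly opposing chloride to leave the site across from it ready for a hydride. Against this it weighed the mesityl arms crowding the metal, the rotation of the substituted aryl ring, and the stretch still due in C4-H4. It settled on a small barrier, with metal-hydride bonding largely paying for the broken agostic bond, and on an early pull of the hydrogen that left Ni1-H4 short at the saddle point.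

A: Where does the hydrogen stand in the calculation?

B: Ni1-H4 comes to 1.45 Å in the transition state, against 1.62 Å before the step and 1.44 Å after the step. For Ni1-H4 at the saddle point the forecast came to 1.50 Å, 0.05 Å too long.

A: And the carbon frame?

B: Before the step C4-H4 is 1.22 Å. No length is given for C4-H4 at the saddle point, where the method is less certain. Before the step Ni1-C4 reads 2.12 Å. Before the step Ni1-C3 is 1.88 Å, at the transition state 1.99 Å. Before the step C3-C4 is 1.48 Å, at the saddle point 1.40 Å, after the step 1.36 Å.

A: How do the other ligands on Ni1 move?

B: At the transition state Ni1-C6 reads 1.90 Å; it is 1.95 Å before the step and 1.86 Å after the step. Ni1-Cl2 is 2.18 Å before the step, 2.23 Å at the saddle and 2.26 Å after the step. The angle C3-Ni1-Cl2 passes from 96° through 92° in the transition state to 88°. At the start C3 stands across Ni1 from C6, at the end the former H4 from Cl2; forms with the ligands rearranged were not examined.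

A: And the energies?

B: OrbMol v2 aims to copy ωB97M-V/def2-TZVPD; a small network trained at that level on like steps corrected the electronic energies. All three points were computed with paired spins, as a singlet. The measure is gas-phase electronic energy, from the starting form. The step passes over a 2.2 kcal/mol barrier. The barrier comes from a single starting conformer. The end lies at 0.3 kcal/mol against the start, which counts as level.

A: And the verdict on the forecast?

B: On the barrier the forecaster offered 6.0 kcal/mol, which is 3.8 kcal/mol too high. One barrier of the step, forward or back, lies near the error of the method. Zero-point energy is missing from the electronic energies, and a hydrogen moves in this step. The reverse barrier falls below one kcal/mol once zero-point energy is added.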